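In `CC(C)[N:7]=[N+:8]=[N-:5].c1coc([C:1]#[CH:3])n1>>CC(C)[n:7]1[n:8][n:5][c:1](-c2ncco2)[cH:3]1`, an isopropyl group sits on N7 at one end of the azide chain, and N5 at the other end carries no substituent. On the alkyne, C3 bears a hydrogen and C1 bears the oxazole ring. As drawn, from left to right, this step is a 1,3-dipolar cycloaddition of an azide to an alkyne. Two bonds form: N7-C3 joins the isopropyl-bearing nitrogen to the hydrogen-bearing carbon, and N5-C1 joins the free nitrogen end to the carbon with the oxazole ring. The product has a new five-membered ring.

The forecaster reasoned that the isopropyl group was a mild donor and the oxazole ring a mild acceptor. The forecaster expected the orbital gap between the partners to stay large. Both partners would have to bend on the way to the saddle point, and that bending would cost distortion energy. The forecaster concluded that the pair should face a barrier typical of unactivated partners. The forecaster reasoned that two pi bonds were traded for two sigma bonds. The forecaster expected the stabilisation of the new ring to outweigh what the linear azide gave up. The forecaster inferred that the step should be strongly exothermic.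

What follows is electronic energy at ωB97M-V/def2-TZVP on geometries from B3LYP-D3(BJ)/def2-SVP in the gas phase wherever nothing else is named, with each barrier counted from the separated molecules. The calculation gives an 18.3 kcal/mol barrier in electronic energy above the separated molecules at ωB97M-V/def2-TZVP//B3LYP-D3(BJ)/def2-SVP in the gas phase. On the height of this climb, the blind forecast of 24.0 kcal/mol for the barrier in electronic energy above the separated molecules at ωB97M-V/def2-TZVP//B3LYP-D3(BJ)/def2-SVP in the gas phase was 5.7 kcal/mol too high.

The same saddle point carries a different number in each kind of energy. Zero-point energy enters with a 19.0 kcal/mol barrier in electronic energy with zero-point energy above the separated molecules at ωB97M-V/def2-TZVP//B3LYP-D3(BJ)/def2-SVP in the gas phase. Going from electronic energy to electronic energy with zero-point energy at B3LYP-D3(BJ)/def2-SVP in the gas phase moves the barrier, counted from the separated molecules, by 0.7 kcal/mol, which counts as about the same. The enthalpy of activation is the enthalpy difference between the transition state and the starting point, which adds vibrational, rotational and translational energy to the electronic energy. The next entry is an 18.8 kcal/mol barrier in enthalpy above the separated molecules at ωB97M-V/def2-TZVP//B3LYP-D3(BJ)/def2-SVP in the gas phase. Going from electronic energy to enthalpy at B3LYP-D3(BJ)/def2-SVP in the gas phase moves the barrier, counted from the separated molecules, by 0.5 kcal/mol, which counts as about the same. Free energy comes in with a 30.5 kcal/mol barrier in free energy (harmonic, 1 atm) above the separated molecules at ωB97M-V/def2-TZVP//B3LYP-D3(BJ)/def2-SVP in the gas phase. Going from electronic energy to free energy (harmonic, 1 atm) at B3LYP-D3(BJ)/def2-SVP in the gas phase raises the barrier, counted from the separated molecules, by 12.2 kcal/mol. The treatment of the low modes brings a 31.9 kcal/mol barrier in free energy (low modes after Grimme, 1 atm) above the separated molecules at ωB97M-V/def2-TZVP//B3LYP-D3(BJ)/def2-SVP in the gas phase. The choice of standard state gives a 28.6 kcal/mol barrier in free energy (harmonic, 1 M) above the separated molecules at ωB97M-V/def2-TZVP//B3LYP-D3(BJ)/def2-SVP in the gas phase. With both choices made, the climb stands at a 30.0 kcal/mol barrier in free energy (low modes after Grimme, 1 M) above the separated molecules at ωB97M-V/def2-TZVP//B3LYP-D3(BJ)/def2-SVP in the gas phase.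

The count can also start elsewhere, at the complex of the two partners, the minimum at the reactant end of the path. From this zero the calculation has a 22.5 kcal/mol barrier in electronic energy above the complex of the two partners at ωB97M-V/def2-TZVP//B3LYP-D3(BJ)/def2-SVP in the gas phase. Free energy from the same zero comes to a 24.6 kcal/mol barrier in free energy (harmonic, 1 atm) above the complex of the two partners at ωB97M-V/def2-TZVP//B3LYP-D3(BJ)/def2-SVP in the gas phase. Counted from the complex of the two partners the barrier in electronic energy at B3LYP-D3(BJ)/def2-SVP in the gas phase is 6.5 kcal/mol higher than counted from the separated molecules. The depth of the complex is no sharp number here: in a double-zeta basis close partners borrow each other's basis functions, and that lowers both the complex and the transition state by a few kcal/mol against the separated molecules.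

Beyond the saddle point the path runs to the product. The path has a reaction energy of -74.8 kcal/mol in electronic energy between the minima at the two ends of the path at ωB97M-V/def2-TZVP//B3LYP-D3(BJ)/def2-SVP in the gas phase. The geometry method gives a reaction energy of -71.7 kcal/mol in electronic energy between the minima at the two ends of the path at B3LYP-D3(BJ)/def2-SVP in the gas phase. The separated molecules show a reaction energy of -79.0 kcal/mol in electronic energy between the separate, relaxed molecules of the two sides at ωB97M-V/def2-TZVP//B3LYP-D3(BJ)/def2-SVP in the gas phase. The blind forecast of -57.0 kcal/mol for the reaction energy in electronic energy between the separate, relaxed molecules of the two sides at ωB97M-V/def2-TZVP//B3LYP-D3(BJ)/def2-SVP in the gas phase was 22.0 kcal/mol too high.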